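`CO[C:6]1=[CH:3][C:8](=O)[C@H:2]1OC(F)(F)F>>CO/[C:6]([CH:3]=[C:8]=O)=[CH:2]\OC(F)(F)F`

`CO[C:6]1=[CH:3][C:8](=O)[C@H:2]1CC#N>>CO/[C:6]([CH:3]=[C:8]=O)=[CH:2]\CC#N`

Taken from left to right as drawn, the one reaction is an electrocyclic ring opening of a cyclobutenone to a vinylketene and so is the other.

The trifluoromethoxy member and the cyanomethyl member share one skeleton and one bond change. On the left-hand side of each stands a four-membered all-carbon ring carrying a ketone, one ring double bond and a methoxy group. On the right-hand side of each stands an open carbon chain ending in a ketene. Reading the ring atoms, C8 is the ketone carbon, C6 bears the methoxy group and is double-bonded to C3, and C2 is the saturated carbon between C6 and C8. C8-C2 breaks, and that opens the ring. C8-C3 rises to a double bond, which gives C8 a double bond on each side. C6-C2 rises to a double bond, and C3-C6 drops to a single bond. C2 is a stereocentre on the left-hand side and one end of a carbon-carbon double bond on the right-hand side. The one group that differs stands on C2 on both sides: in the trifluoromethoxy member it is a trifluoromethoxy group, bonded through its oxygen, and in the cyanomethyl member a cyanomethyl group, bonded through its methylene carbon. That places it directly on an atom whose bonds change.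

Which member has the lower, that is the more negative, reaction energy is said only for differences above 1.0 kcal/mol; one definition serves both members: right-hand side less left-hand side, taken between the reactant and the product, each at its lowest located minimum; only the level changes; the reaction energies stay electronic and in the gas phase; the same structures, those optimised at B3LYP-D3(BJ)/def2-SVP, are used at both levels.

Taken at B3LYP-D3(BJ)/def2-SVP, the reaction energy is 2.6 kcal/mol in the trifluoromethoxy member's case and 4.7 kcal/mol in the cyanomethyl member's; the difference comes to 2.1 kcal/mol, and the lower value belongs to the trifluoromethoxy member.

The trifluoromethoxy member's reaction energy at ωB97M-V/def2-TZVP amounts to 6.3 kcal/mol, the cyanomethyl member's to 7.0 kcal/mol: a difference of 0.7 kcal/mol, too close to call.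

Run the cyanomethyl member's reaction forwards and the trifluoromethoxy member's backwards, on paper: the energy of that exchange is the cyanomethyl member's reaction energy less the trifluoromethoxy member's.

Putting ωB97M-V/def2-TZVP in place of B3LYP-D3(BJ)/def2-SVP shifts the trifluoromethoxy member's reaction energy by +3.7 kcal/mol and the cyanomethyl member's by +2.3 kcal/mol; the difference was +2.1 kcal/mol and becomes +0.7 kcal/mol: a change of 1.4 kcal/mol.

The count for this class covers 350 pairs built from 307 reactions: the median sizes are 2.2 kcal/mol for the shift of a reaction energy and 0.8 kcal/mol for the change of a difference; in eight pairs out of ten the change stays at 1.4 kcal/mol or less; a lower member is named at B3LYP-D3(BJ)/def2-SVP in 259 pairs; at ωB97M-V/def2-TZVP that member stays lower in 214, gives way in none, and the call is too close in 45; this pair was itself counted.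

For one more pair from the class, take the difference at ωB97M-V/def2-TZVP to be its value at B3LYP-D3(BJ)/def2-SVP: within 1.4 kcal/mol of that value eight times out of ten; of the 259 ranked pairs the ranking survives in 214; for a single reaction energy the median shift is 2.2 kcal/mol, two times the difference's 0.8 kcal/mol or more; agreement between the two settings is counted; the accuracy of either level is a separate matter.

For this pair the rule is off by 1.4 kcal/mol, a miss within the 1.4 kcal/mol that covers eight pairs in ten; the trifluoromethoxy member lies lower at B3LYP-D3(BJ)/def2-SVP, while at ωB97M-V/def2-TZVP no lower member can be named.

How often such an estimate holds was counted on some computed cases of the class; for further cases it may hold less often.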